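The forecaster began with nothing but the drawing: `CC[N+:1](=[CH2:8])[O-:7].CC(=O)N(C)C[C:3]#[CH:4]>>CC[N:1]1[CH2:8][CH:4]=[C:3](CN(C)C(C)=O)[O:7]1`. It thought that the alkyne would be essentially unactivated, with the amide group remote from the reacting carbons. The step drawn here, read from left to right, is a 1,3-dipolar cycloaddition of a nitrone to an alkyne. Partner A is `[CH2:8]=[N+:1]([O-:7])CC`, which bears N1, O7 and C8, and partner B is `[CH:4]#[C:3]CN(C)C(C)=O`, which bears C3 and C4.

What does the drawing settle by itself? C8 is the methylene end of partner A, and C4 is the terminal carbon of partner B. O7 is the oxygen on N1, and C3 is the internal alkyne carbon, which carries the arm ending in the amide group. C8-C4 forms, and O7-C3 forms. These two new bonds close a five-membered ring of N1, C8, C4, C3 and O7. C8-N1, drawn double in partner A, drops to a single bond. C3 and C4, triple-bonded in partner B, end up joined by a double bond.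

What would the addition cost? The forecaster reasoned that the linear triple bond would have to bend and that this should make the step demanding. It also assumed that counting from the complex would leave the loss of rotational freedom largely paid already.

How would the atoms stand at the transition state? The forecaster reasoned that the carbon-carbon bond should lead. It expected C8 and the unsubstituted C4 to approach each other more closely than O7 and the substituted C3. It judged that the alkyne would have begun to bend and that the nitrone would have begun to pyramidalize. The forecaster concluded that the transition state would be central.

Before any height can mean anything, its yardstick must be fixed: unless the sentence names something else, read every energy as free energy (low modes after Grimme, 1 M) at ωB97M-V/def2-TZVP on geometries from B3LYP-D3(BJ)/def2-SVP in the gas phase and every barrier as measured from the complex of the two partners. How is the path built? The path has a single stage.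

What goes into the electronic bill, counted from the separated molecules? The 12.2 kcal/mol of electronic energy to distort partner A, the 12.2 kcal/mol of electronic energy to distort partner B and the electronic interaction energy of -21.6 kcal/mol between them add up to the barrier of 2.8 kcal/mol in electronic energy above the separated molecules at B3LYP-D3(BJ)/def2-SVP in the gas phase. And the free-energy climb from the complex? The calculation arrives at a barrier that comes to 20.0 kcal/mol in free energy (low modes after Grimme, 1 M) above the complex of the two partners at ωB97M-V/def2-TZVP//B3LYP-D3(BJ)/def2-SVP in the gas phase. The blind forecast of 25.0 kcal/mol for the barrier in free energy (low modes after Grimme, 1 M) above the complex of the two partners at ωB97M-V/def2-TZVP//B3LYP-D3(BJ)/def2-SVP in the gas phase turned out 5.0 kcal/mol too high. What does the whole step yield? Its balance is a reaction energy that comes to -38.5 kcal/mol in free energy (low modes after Grimme, 1 M) between the minima at the two ends of the path at ωB97M-V/def2-TZVP//B3LYP-D3(BJ)/def2-SVP in the gas phase.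

Now the geometry of the saddle region, one new bond at a time. The optimised structure has a C8-C4 distance of 2.12 Å at the transition state. The forecast of 2.20 Å for C8-C4 turned out 0.08 Å too long, which counts as a hit. The second new bond shows an O7-C3 distance of 2.21 Å. The forecast of 2.35 Å for O7-C3 turned out 0.14 Å too long, which counts as a hit. The finished ring supplies the scale for both, with a C8-C4 distance of 1.51 Å at the product end of the path and an O7-C3 distance of 1.36 Å.

Distances alone leave open how much bonding exists, and that needs a separate measure. Bond orders are Wiberg bond orders in the IAO basis and charges are IAO charges, at B3LYP-D3(BJ)/def2-SVP.

Has electron density moved between the molecules on the way up? Partner A has given up 0.03 e of charge at the transition state, and partner B has taken up 0.03 e of charge at the transition state. The oxygen that attacks is worth checking atom by atom, and it carries -0.52 e on O7 at the reactant end of the path, then -0.46 e on O7 at the transition state. Its carbon counterpart at the other terminus of the dipole carries -0.26 e on C8 at the reactant end of the path, then -0.18 e on C8 at the transition state.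

What remains of the bonds that the partners brought along? The calculation assigns a C8-N1 bond order of 1.39, a C4-C3 bond order of 2.49 and an N1-O7 bond order of 1.23.

And the new bonds themselves? They stand at a C8-C4 bond order of 0.38 and an O7-C3 bond order of 0.28. How far has each come? C8-C4 has covered 37% of the way to its product bond order. Likewise, O7-C3 has covered 26% of the way to its product bond order. The two forming bonds have made 32% of their change in bond order on average. The blind forecast that the transition state would be central does not hold: the transition state is early.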